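Two bonds have to be made in `C[C:5](C)=[S+:6][O-:3].C[C:4]#[C:2]c1ccc(Cl)cc1>>C[C:5]1(C)[S:6][O:3][C:4](C)=[C:2]1c1ccc(Cl)cc1`: C5-C2 and O3-C4. None has to be broken outright: C5-S6 drops to a single bond, and C2-C4 drops from a triple to a double bond. S6 and O3 are joined by a single line on both sides of the arrow, as drawn. As drawn, from left to right, this step is a 1,3-dipolar cycloaddition of a sulfine (a thiocarbonyl oxide) to an alkyne.

The sulfine `C[C:5](C)=[S+:6][O-:3]` offers a chain of three atoms, C5, S6 and O3, with a formal positive charge on S6 and a formal negative charge on O3. C5 is the carbon end of this chain and carries two methyl groups. S6 and O3 carry no further substituent. The alkyne `C[C:4]#[C:2]c1ccc(Cl)cc1` offers its two carbons, C4 and C2. C4 bears a methyl group. C2 bears a phenyl ring with a chlorine atom para to the point of attachment, so the two ends of the alkyne differ. None of the five atoms C5, S6, O3, C4 and C2 carries a hydrogen.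

The drawn product fixes which end meets which. The new bond C5-C2 joins the carbon with the two methyl groups to the carbon with the chloroaryl ring. The new bond O3-C4 joins the oxygen to the carbon with the single methyl group. The product `C[C:4]1=[C:2](c2ccc(Cl)cc2)[C:5](C)(C)[S:6][O:3]1` is a five-membered ring that runs C5, S6, O3, C4, C2 and back to C5, with sulfur and oxygen as neighbours. It is neutral and has no formal charges. C5 now has four carbon or sulfur neighbours: its two methyl groups, S6 and C2. C4 and C2 hold the ring double bond, with the methyl group and O3 on C4, and the chloroaryl ring and C5 on C2. S6 has two neighbours, C5 and O3. The methyl groups and the chloroaryl ring pass through the step as drawn. At the saddle point the reacting atoms form a ring of five atoms, and the two distances to watch along the path are those of C5-C2 and O3-C4.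

Counted from the complex of the two partners, the energies are electronic, at B3LYP-D3(BJ)/def2-SVP in the gas phase; how far a bond has come is measured by the share made of its change in Wiberg bond order from end to end of the path. 23.9 kcal/mol is the barrier, -44.5 kcal/mol the reaction energy. The saddle point in numbers: C5-C2 2.39 Å (bond order 0.27) and O3-C4 1.98 Å (bond order 0.37). At the saddle point the two forming bonds have come 31% of their way on the mean; its class, 405 steps computed alike, has a median of 30%, with eight of ten from 28% to 31%: this step lies at the upper edge of that span, within a point of its end. Of these steps the half with a reaction energy of -57.5 kcal/mol or under has its saddle points at a median of 29%, the other half at 30%: within a point of each other: in this class the two halves do not part; this step is of the less downhill half. Its class beside two others computed alike, in the order of their median reaction energies; each gives that median and the median of how far the bonds have come at the saddle points: this step's own class, 405 steps: -57.5 kcal/mol, 30%; 165 steps of the kind a hetero-Diels-Alder reaction of a heterodiene with an alkene: -29.0 kcal/mol, 35%; 143 steps of the kind a [2+2] cycloreversion of a beta-lactone to a ketene and a carbonyl compound: +25.4 kcal/mol, 62%. A next step of this step's class has 2 points to allow for around the class's median: eight of ten or more of its steps keep within that. Oxidised sulfur needs a larger basis than def2-SVP. On the same geometries the more reliable ωB97M-V/def2-TZVP gives this step a barrier of 31.3 kcal/mol and a reaction energy of -38.5 kcal/mol. At ωB97M-V/def2-TZVP the median reaction energy for this step's class would be about -50 kcal/mol in place of -57.5 kcal/mol.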